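Can you take me along this reaction, from the two molecules on the left to the product on the right?

Gladly. We begin at the reactant end, with the two molecules as they are drawn, and the whole reaction reads `C[N:3]=[C:6]=[N:7]CC#N.[O:9]=[CH:1][OH:5]>>C/[N:3]=[C:6](/[NH:7]CC#N)[O:9][CH:1]=[O:5]`. The step drawn here, read from left to right, is an addition of a carboxylic acid to a carbodiimide over a ring of six, giving the O-acylisourea.

Let us read the atoms off the left side. In the carbodiimide, C6 stands between N3 and N7 and is drawn with a double bond to each. N3 carries a methyl group. N7 carries a methylene group, and that methylene group bears the cyano group. In the acid, C1 holds O9 as its carbonyl oxygen and O5 as its hydroxyl oxygen, and H5 sits on O5.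

Now the right side. The former H5 stands on N7, so N7-H5 forms and O5-H5 breaks. O9 is attached to C6, so C6-O9 forms. That makes two bonds that form and one that breaks. In the drawing, N7-C6 drops to a single bond, O9-C1 drops to a single bond, and C1-O5 rises to a double bond. O9 now links C6 to C1, and O5 is the carbonyl oxygen on C1.

To follow these bonds we need a measure for them: charges are IAO charges and bond orders are Wiberg bond orders in the IAO basis. Here the level is B3LYP-D3(BJ)/def2-SVP in the gas phase, energies are told in electronic energy and a barrier is measured from the complex of the two partners, save where something else is named.

Look at H5 and O9: at 3% of the stretch of the path in which the bonds change, the electronic energy at B3LYP-D3(BJ)/def2-SVP in the gas phase is 4.8 kcal/mol above the complex of the two partners, with N7-H5 at 1.64 Å (bond order 0.17), C6-O9 at 2.45 Å (0.04), O5-H5 at 1.01 Å (0.68).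

The three labels to keep in view from here are N7-H5, O5-H5 and C6-O9.

Where does the transition state lie? The transition state is reached at 43% of the stretch of the path in which the bonds change. The climb to it comes out as a barrier of 15.3 kcal/mol in electronic energy above the complex of the two partners at B3LYP-D3(BJ)/def2-SVP in the gas phase. Beside it stands a barrier of 17.5 kcal/mol in electronic energy above the complex of the two partners at ωB97M-V/def2-TZVP//B3LYP-D3(BJ)/def2-SVP in the gas phase.

How far have the three bonds come at the transition state? The three forming and breaking bonds have made 45% of their change in bond order at the transition state, on average: by that measure (under 40% early, over 60% late) it is central; where it lies on the way, in per cent of the stretch, is another measure.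

Do the bonds change together or one after the other? Along the path N7-H5 and O5-H5 change together, and N7-H5 is further along than C6-O9 at the transition state. At the transition state, C6-O9 is less advanced than O5-H5. For the two new bonds, N7-H5 reaches half of its change at 43% of the stretch of the path in which the bonds change, and C6-O9 reaches half of its change at 60% of that stretch. The path runs in one stage.

Look again at H5 and O9, on the far side of the transition state: at 50% of the stretch of the path in which the bonds change, the electronic energy at B3LYP-D3(BJ)/def2-SVP in the gas phase is 14.4 kcal/mol above the complex of the two partners, with N7-H5 at 1.10 Å (bond order 0.63), C6-O9 at 1.99 Å (0.34), O5-H5 at 1.42 Å (0.24).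

The path goes on beyond the point at 50% of that stretch: the energy there is still 22.0 kcal/mol above the minimum at the product end of the path. The step has a reaction energy that comes to -7.6 kcal/mol in electronic energy between the minima at the two ends of the path at B3LYP-D3(BJ)/def2-SVP in the gas phase.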